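A: Here is the step as drawn: `CC1(C)Cc2c(sc(NC(=O)Nc3ccc(Cl)cc3)c2C(N)=O)C(C)(C)[N@+:8]1([CH2:2][CH:7]=[CH2:6])[O-:3]>>C1(C)(C)[N:8]([O:3][CH2:6][CH:7]=[CH2:2])C(C)(C)c2sc(c(C(=O)N)c2C1)NC(=O)Nc1ccc(cc1)Cl`. The forecaster thought at once that the nitrogen-oxygen dipole should be neutralised in the product.

B: What class of step is this?

A: Read left to right, the step is a [2,3]-sigmatropic shift of an N-allyl amine oxide.

B: What would losing that dipole mean for the energy?

A: The forecaster expected a strongly exothermic step, because the dipole would disappear and the nitrogen would lose a substituent. That should point to an early transition state.

B: N8 stands between two carbons that bear two methyl groups each. What did that do to the forecast?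

A: The forecaster argued that these four methyl groups would destabilise the reactant and weaken the bond to the allyl group. Departure of C2 should then be easier than in an unhindered amine oxide.

B: Was the oxygen given a role?

A: The forecaster judged O3 to be exposed and strongly nucleophilic.

B: Does the remote part of the molecule enter?

A: The forecaster assumed little direct effect from the fused thiophene, urea and amide groups. It concluded that these effects together should keep the barrier down.

B: Which bond should be the more stretched at the saddle point?

A: The forecaster expected C6-O3 to be long and loose at an early transition state. C2-N8 should be stretched too, but it was expected to be the shorter of the two.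

B: What kind of calculation do we have to set against that?

A: Energies and coordinates were taken from a neural network potential named OrbMol v2. Gas-phase electronic energy is meant, counted from the reactant-side minimum, unless noted.

B: Where does the product lie in energy?

A: The step has a reaction energy that comes to -16.9 kcal/mol between the two end minima.

B: How high is the barrier?

A: The calculation returns a 19.0 kcal/mol barrier. The blind forecast of 15.0 kcal/mol for the barrier lay 4.0 kcal/mol too low. The path was followed from a single initial conformer.

B: Now the saddle point itself. What holds the reacting atoms together there?

A: The bond orders are Wiberg values, by GFN2-xTB. The saddle point has C6-O3 with a bond order of 0.35 in the transition state and C2-N8 with a bond order of 0.36. Within the allyl chain it shows C7-C2 with a bond order of 1.45 and C6-C7 with a bond order of 1.50.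

B: And the distances, beginning with the bond that breaks?

A: The reactant has C2-N8 of length 1.52 Å at the path's start, and the optimised saddle point shows C2-N8 at 2.06 Å at the saddle. The forecast of 1.95 Å for C2-N8 turned out 0.11 Å too short.

B: And the bond that forms?

A: The product has C6-O3 at 1.43 Å in the path's last minimum, and the saddle point has C6-O3 of length 2.07 Å at the saddle. The forecast of 2.15 Å for C6-O3 lay 0.08 Å too long. The potential was fitted to ωB97M-V/def2-TZVPD. The energy of the saddle point was lowered by three tenths of a kcal/mol, a correction fitted to DFT on steps of this kind.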